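The reactant `[O:8]=[C:2]1[O:1][C@H:9]2[CH2:5][C@@H:6]12` holds two small rings that share the bond between C9 and C6. One ring has four members: the carbonyl carbon C2, the ring oxygen O1, C9 and C6. The other has three members: C9, C5 and C6. The carbonyl oxygen O8 sits on C2 and lies outside both rings. C5 is a methylene group, while C9 and C6 each carry one hydrogen.

The products are `[C-:2]#[O+:8]` and `[CH2:5]=[CH:6][CH:9]=[O:1]`. To set C2 and O8 free as a molecule of their own, C2-C6 breaks and C2-O1 breaks. To open the ring that holds the methylene group, C9-C5 breaks. In the drawn products O1-C9 rises to a double bond, C5-C6 rises to a double bond and C2-O8 rises to a triple bond. The bond between C9 and C6 stays in place and becomes the middle of the four-atom chain.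

Three questions are open. Do the three breaking bonds change in one go or in several stages? Which of them is the laggard? And where on the way does the top of the energy profile lie?

Two conventions come before any number. For the bonds, bond orders are Wiberg bond orders in the IAO basis. For the energies, barriers are counted from the minimum at the reactant end of the path; unless something else is named they are given in electronic energy, in the gas phase, at B3LYP-D3(BJ)/def2-SVP.

On the number of stages, the path has a single stage.

What do the breaking bonds look like on the way up? In the calculation, 26% into the stretch of the path in which the bonds change, the electronic energy at B3LYP-D3(BJ)/def2-SVP in the gas phase stands at 47.4 kcal/mol above the minimum at the reactant end of the path; C2-C6 is 1.53 Å long (bond order 0.94), C9-C5 is 1.98 Å long (0.72), C2-O1 is 1.70 Å long (0.70).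

Where is the top? On this path the transition state comes at 42% of the stretch of the path in which the bonds change, and judged by how far the bond changes have come, the transition state is central.

How high is it? The computed profile has a barrier of 56.1 kcal/mol in electronic energy above the minimum at the reactant end of the path at B3LYP-D3(BJ)/def2-SVP in the gas phase. With the energy taken again on the same geometries, the result is a barrier of 62.6 kcal/mol in electronic energy above the minimum at the reactant end of the path at ωB97M-V/def2-TZVP//B3LYP-D3(BJ)/def2-SVP in the gas phase.

How do the three bonds stand relative to one another at the top? There, at the transition state, C9-C5 is further along than C2-C6, and at the transition state, C2-C6 is less advanced than C2-O1.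

The next thing to look at is the link that still ties the carbonyl carbon to the chain, on the product side of the top. By the computed structures, 75% into the stretch of the path in which the bonds change, the electronic energy at B3LYP-D3(BJ)/def2-SVP in the gas phase stands at 33.9 kcal/mol above the minimum at the reactant end of the path; C2-C6 is 1.93 Å long (bond order 0.34), C9-C5 is 2.30 Å long (0.06), C2-O1 is 2.20 Å long (0.12).

That leaves the question of sequence over the whole way. For the ring bond at C5, along the path C2-C6 lags behind C9-C5; for the two bonds at the carbonyl carbon, along the path C2-C6 lags behind C2-O1.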